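At the reactant end of the path, before any bond has started to change, every heavy atom of the step still belongs to one molecule, `C[C@H]1C=C(C(=O)C(F)(F)F)CC(=O)O1`, and the step as drawn is `C[C@H:7]1[CH:5]=[C:1](C(=O)C(F)(F)F)[CH2:8][C:6](=O)[O:2]1>>C/[CH:7]=[CH:5]\[C:1](C(=O)C(F)(F)F)=[CH2:8].O=[C:6]=[O:2]`. The right-hand side holds two molecules, the diene `[CH2:8]=[C:1](/[CH:5]=[CH:7]\C)C(=O)C(F)(F)F` and carbon dioxide `O=[C:6]=[O:2]`. As drawn, from left to right, this step is a retro-hetero-Diels-Alder loss of carbon dioxide from a 3,6-dihydro-2-pyranone to a diene. The reactant has a six-membered ring of five carbons and one oxygen, running O2, C6, C8, C1, C5, C7 and back to O2. C6 is the carbonyl carbon of a ring ester: it carries an exocyclic carbonyl oxygen and is bonded to the ring oxygen O2 and to the methylene carbon C8. C8 links C6 to C1, and C1 and C5 share the one carbon-carbon double bond of the ring. C7 closes the ring through its bonds to C5 and O2. Two ring bonds break in this step, C8-C6 and C7-O2, and no bond forms between atoms that are apart in the reactant. C8-C1 rises to a double bond. C5-C7 rises to a double bond. O2-C6 rises to a double bond. C1-C5 drops to a single bond. The two breaks divide the ring into two fragments. C8, C1, C5 and C7 make up the diene, and C6 and O2, with the exocyclic oxygen on C6, make up carbon dioxide. The reacting atoms carry different groups. C1 bears a trifluoroacetyl group, a ketone carbonyl whose carbon is bonded to C1 and to a trifluoromethyl group. C5 and C8 are both neighbours of C1, so this group stands next to each of them, and in the diene it sits on an inner carbon. C5 carries one hydrogen and no other group. C8 carries two hydrogens and ends up as the unsubstituted methylene end of the diene. C7 bears a methyl group and one hydrogen and is the stereocentre of the reactant. In the diene, C7 is the doubly bonded carbon at the other end, still bearing that methyl group, and as drawn the methyl group and C1 stand cis across the C5-C7 double bond. O2 and C6 carry no group beyond those already named.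
Counted from the minimum at the reactant end of the path, the energies are electronic, at B3LYP-D3(BJ)/def2-SVP in the gas phase; how far a bond has come is measured by the share made of its change in Wiberg bond order from end to end of the path. The step has a barrier of 47.4 kcal/mol and a reaction energy of +3.7 kcal/mol. At the saddle point C8-C6 measures 1.80 Å (bond order 0.58) and C7-O2 measures 2.23 Å (bond order 0.24). On the mean the two breaking bonds have come 57% of their way at the saddle point; the 409 steps of its class computed alike show a median of 53%, eight of ten between 50% and 56%: this step lies at the upper edge of that span. Of these steps the half with a reaction energy of -0.4 kcal/mol or under has its saddle points at a median of 53%, the other half at 54%: in this class the two halves do not part clearly; this step is of the half with the higher reaction energies. Beside two other classes computed alike, from the most downhill on, each with its median reaction energy and the median of how far the bonds have come at its saddle points: 3,848 steps of the kind a Diels-Alder reaction: -34.9 kcal/mol, 35%; 165 steps of the kind a hetero-Diels-Alder reaction of a heterodiene with an alkene: -29.0 kcal/mol, 35%; this step's own class, 409 steps: -0.4 kcal/mol, 53%. Of every 100 steps of this step's class 0 have the bond in C8-C6's place further along at the saddle point, 100 the one in C7-O2's place, and in 0 the two are level or no call can be made; in this step C7-O2 is the further along. This step's barrier is better taken from ωB97M-V/def2-TZVP, which on the same geometries gives 54.9 kcal/mol.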